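`c1cc2[c:10]([C:3](=[O:7])[O-:2])[n:9][o:1][c:8]2cc1C1CCC1`

I start with the bonds C3-C10 and N9-O1 in `c1cc2[c:10]([C:3](=[O:7])[O-:2])[n:9][o:1][c:8]2cc1C1CCC1>>[O:7]=[C:3]=[O:2].c1cc([C:10]#[N:9])[c:8]([O-:1])cc1C1CCC1`. Both of them break. I mark no new bond as drawn. I read the reactant once more. The five-membered ring holds C10, N9, O1, C8 and one further ring carbon, and it is fused to a benzene ring. That benzene ring carries a cyclobutyl group, and the carboxylate stands on C10. I read the products next. C3 leaves with O2 and O7 as carbon dioxide. C10 and N9 stay bonded and make the cyano group. The formal negative charge stands on O2 in the reactant and on O1 in the product.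

As drawn, from left to right, this step is a Kemp decarboxylation, in which a 1,2-benzisoxazole-3-carboxylate loses carbon dioxide as the N-O bond breaks, drawn as one step.

How high is the saddle point between these two ends? And which of the numbers called the barrier do I quote? I fix my terms now: unless something else is named, an energy here is an electronic energy at ωB97M-V/def2-TZVP on geometries from B3LYP-D3(BJ)/ma-def2-SVP (with p functions on hydrogen) in a conductor-like polarizable continuum model of acetonitrile and a barrier is counted from the reactant at its lowest located minimum; the geometries were optimised in that medium too. On those terms the saddle point stands at a barrier of 28.8 kcal/mol in electronic energy above the reactant at its lowest located minimum at ωB97M-V/def2-TZVP//B3LYP-D3(BJ)/ma-def2-SVP (with p functions on hydrogen) in a conductor-like polarizable continuum model of acetonitrile.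

That is the bare electronic figure, so I go on from it one kind of energy at a time. Zero-point energy comes next, and the calculation gives a barrier of 25.8 kcal/mol in electronic energy with zero-point energy above the reactant at its lowest located minimum at ωB97M-V/def2-TZVP//B3LYP-D3(BJ)/ma-def2-SVP (with p functions on hydrogen) in a conductor-like polarizable continuum model of acetonitrile.

The enthalpy of activation is the difference in enthalpy between the saddle point and the reactant, the heat taken up at constant pressure in reaching the saddle point. Here I get a barrier of 26.4 kcal/mol in enthalpy above the reactant at its lowest located minimum at ωB97M-V/def2-TZVP//B3LYP-D3(BJ)/ma-def2-SVP (with p functions on hydrogen) in a conductor-like polarizable continuum model of acetonitrile.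

With harmonic modes I reach a barrier of 25.3 kcal/mol in free energy (harmonic, 1 atm) above the reactant at its lowest located minimum at ωB97M-V/def2-TZVP//B3LYP-D3(BJ)/ma-def2-SVP (with p functions on hydrogen) in a conductor-like polarizable continuum model of acetonitrile. Now I change the treatment of the low modes. That gives a barrier of 25.4 kcal/mol in free energy (low modes after Grimme, 1 atm) above the reactant at its lowest located minimum at ωB97M-V/def2-TZVP//B3LYP-D3(BJ)/ma-def2-SVP (with p functions on hydrogen) in a conductor-like polarizable continuum model of acetonitrile.

The standard state remains. I change it and go back to harmonic modes, which gives a barrier of 25.3 kcal/mol in free energy (harmonic, 1 M) above the reactant at its lowest located minimum at ωB97M-V/def2-TZVP//B3LYP-D3(BJ)/ma-def2-SVP (with p functions on hydrogen) in a conductor-like polarizable continuum model of acetonitrile. With the low modes treated the other way, I have a barrier of 25.4 kcal/mol in free energy (low modes after Grimme, 1 M) above the reactant at its lowest located minimum at ωB97M-V/def2-TZVP//B3LYP-D3(BJ)/ma-def2-SVP (with p functions on hydrogen) in a conductor-like polarizable continuum model of acetonitrile.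

All these numbers share one zero. Now I turn to the zero itself. The path has a minimum of its own at its reactant end, and I can count from there. That count gives a barrier of 28.5 kcal/mol in electronic energy above the minimum at the reactant end of the path at ωB97M-V/def2-TZVP//B3LYP-D3(BJ)/ma-def2-SVP (with p functions on hydrogen) in a conductor-like polarizable continuum model of acetonitrile.

Where does the step lead? The step has a reaction energy of -23.9 kcal/mol in electronic energy between the minima at the two ends of the path at ωB97M-V/def2-TZVP//B3LYP-D3(BJ)/ma-def2-SVP (with p functions on hydrogen) in a conductor-like polarizable continuum model of acetonitrile. It has a reaction energy of -22.2 kcal/mol in electronic energy between the minima at the two ends of the path at B3LYP-D3(BJ)/ma-def2-SVP (with p functions on hydrogen) in a conductor-like polarizable continuum model of acetonitrile.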